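How high is the barrier for this proton shift on rhodium? We turn to the drawing, with the step written out.

`[Rh+2:4]<-1<-2<-3<-4([O:5]C(=[O:1])C)(<-[n:6]5c(nc(O)c(c5C(=O)O)O)-c5[cH:3]cc(cc5)C(C)C)<-[cH]5[cH-]1[cH]4[cH]2[cH]35>>[Rh+2:4]<-1<-2<-3<-4<-5([c:3]6c(ccc(C(C)C)c6)-c6[n:6]1c(C(=O)O)c(c(n6)O)O)(<-[O:5]=C(C)[OH:1])<-[cH-]1[cH]2[cH]3[cH]5[cH]14`

As drawn, the step is a metalation of an aromatic carbon by rhodium, with the proton passed to a bound carboxylate. In the drawing Rh4-C3 and H3-O1 form while C3-H3 breaks. At the start Rh4 carries cyclopentadienyl and acetate. We read N6 of the pyrimidine ring as bonded to Rh4 too, O5 as the acetate oxygen on the metal, and O1 as its free oxygen. C3 carries H3 on the aryl ring that also bears the isopropyl group. At the start C3 is within reach of Rh4, a contact that is not drawn. Both energies and geometries were computed with OrbMol v2 (a neural network potential). The whole is a cation with one charge, treated without a counterion.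

The forecast came first, from a forecaster who saw the kind of step, the drawing and a short note on the start, and no number. The forecaster reasoned that opening the acetate chelate and bringing in the arene were already paid for, leaving only the proton shift, with cationic Rh4 acidifying the C3-H3 bond, and so judged the barrier small. Plain cyclopentadienyl, a weaker donor than a permethylated ring, seemed to leave the metal more electrophilic, which helped both the proton transfer and the hold on C3. The carboxylic acid beside N6 added some crowding and weakened N6 as a donor, the forecaster thought, though the hydroxyl groups partly offset this, while the isopropyl group was too remote to count. At the end the forecaster pictured a strong Rh4-C3 bond and neutral acetic acid held through O5, a weaker ligand than acetate, and settled on mild exothermicity. For the saddle point the forecaster saw Rh4-C3 almost fully formed, C3-H3 well stretched, and the proton roughly midway to O1.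

We now turn from forecast to calculation, energies first. OrbMol v2 imitates ωB97M-V/def2-TZVPD; a small network taught at that level on similar steps corrected the electronic energies. The electronic energies include no zero-point energy, and a hydrogen moves in this step. The measure is gas-phase electronic energy, from the starting form. We find a climb of 5.6 kcal/mol to the saddle point. The path started from one initial conformer. Opening the carboxylate chelate comes before this step and is not in the barrier. For the barrier the forecast stood at 7.0 kcal/mol, 1.4 kcal/mol too high. The end lies 16.0 kcal/mol below the start. We also read off a return barrier of 21.6 kcal/mol. For the end minus the start the forecast was -6.0 kcal/mol, 10.0 kcal/mol too high.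

Then we take the bonds, metal first. Rh4-C3 goes from 2.52 Å through 2.20 Å in the transition state to 2.01 Å. The forecast of 2.16 Å for Rh4-C3 at the saddle point ended up 0.04 Å too short. C3-H3 moves from 1.08 Å at the start to 1.28 Å in the transition state. The forecast of 1.36 Å for C3-H3 at the transition state came out 0.08 Å too long. H3-O1 runs from 1.39 Å at the saddle to 0.98 Å at the end. At the transition state the angle C3-H3-O1 comes to 166°, and the angle O5-Rh4-C3 measures 102° at the saddle. Rh4-O5 moves from 2.03 Å through 2.07 Å at the saddle to 2.14 Å. The angle N6-Rh4-C3 moves from 78° in the transition state to 80° at the end.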